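`CC(=O)[C:8]#[N+:2][O-:6].CS[C:9]#[C:5]C`

The reacting atoms C8, N2, O6, C9 and C5 form a ring of five atoms at the saddle point. Three of them come from `CC(=O)[C:8]#[N+:2][O-:6]`, in which C8 carries an acetyl group and is drawn with a triple bond to N2, while N2 holds a formal positive charge and its neighbour O6 a formal negative one. The other two come from the alkyne `C[C:5]#[C:9]SC`, where C9 bears the methylthio group and C5 a methyl group. With labels the step reads `CC(=O)[C:8]#[N+:2][O-:6].CS[C:9]#[C:5]C>>CS[c:9]1[o:6][n:2][c:8](C(C)=O)[c:5]1C`.

Two bonds form: C8-C5 closes between the two carbon ends, and O6-C9 closes between the oxygen and the sulfur-bearing carbon. The product `CS[c:9]1[o:6][n:2][c:8](C(C)=O)[c:5]1C` is a five-membered heterocycle as drawn, with the acetyl group on C8, the methyl group on C5 and the methylthio group on C9.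

The saddle point and the minima on both sides were optimised at B3LYP-D3(BJ)/def2-SVP in the gas phase; every other level enters as a single point on those structures. Two questions are open. How high is the barrier of this step at each level? How much energy separates the two sides at each level? By way of convention, energies are given in electronic energy at B3LYP-D3(BJ)/def2-SVP in the gas phase, unless something else is named, and a barrier is counted from the separated molecules.

For the climb to the saddle point, the geometry's own level yields a barrier of 4.6 kcal/mol in electronic energy above the separated molecules at B3LYP-D3(BJ)/def2-SVP in the gas phase. The second level in the series leads to a barrier of 2.4 kcal/mol in electronic energy above the separated molecules at B3LYP-D3(BJ)/6-31G(d)//B3LYP-D3(BJ)/def2-SVP in the gas phase. The third level has a barrier of 6.7 kcal/mol in electronic energy above the separated molecules at B3LYP-D3(BJ)/def2-TZVP//B3LYP-D3(BJ)/def2-SVP in the gas phase. A single point with the other functional comes out as a barrier of 10.8 kcal/mol in electronic energy above the separated molecules at ωB97X-D/def2-SVP//B3LYP-D3(BJ)/def2-SVP in the gas phase. The last level of the series shows a barrier of 13.1 kcal/mol in electronic energy above the separated molecules at ωB97X-D/def2-TZVP//B3LYP-D3(BJ)/def2-SVP in the gas phase.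

The reaction energies come next, in the same order of levels. Ring closure is computed with a reaction energy of -82.3 kcal/mol in electronic energy between the separate, relaxed molecules of the two sides at B3LYP-D3(BJ)/def2-SVP in the gas phase. Next stands a reaction energy of -85.9 kcal/mol in electronic energy between the separate, relaxed molecules of the two sides at B3LYP-D3(BJ)/6-31G(d)//B3LYP-D3(BJ)/def2-SVP in the gas phase. Then comes a reaction energy of -75.8 kcal/mol in electronic energy between the separate, relaxed molecules of the two sides at B3LYP-D3(BJ)/def2-TZVP//B3LYP-D3(BJ)/def2-SVP in the gas phase. The fourth entry is a reaction energy of -87.9 kcal/mol in electronic energy between the separate, relaxed molecules of the two sides at ωB97X-D/def2-SVP//B3LYP-D3(BJ)/def2-SVP in the gas phase. The fifth is a reaction energy of -81.6 kcal/mol in electronic energy between the separate, relaxed molecules of the two sides at ωB97X-D/def2-TZVP//B3LYP-D3(BJ)/def2-SVP in the gas phase.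

What remains is the distance of each barrier from that of the geometry's own level. Going from B3LYP-D3(BJ)/def2-SVP to B3LYP-D3(BJ)/6-31G(d)//B3LYP-D3(BJ)/def2-SVP, in electronic energy in the gas phase, lowers the barrier, counted from the separated molecules, by 2.2 kcal/mol. Going from B3LYP-D3(BJ)/def2-SVP to B3LYP-D3(BJ)/def2-TZVP//B3LYP-D3(BJ)/def2-SVP, in electronic energy in the gas phase, raises the barrier, counted from the separated molecules, by 2.1 kcal/mol. Going from B3LYP-D3(BJ)/def2-SVP to ωB97X-D/def2-SVP//B3LYP-D3(BJ)/def2-SVP, in electronic energy in the gas phase, raises the barrier, counted from the separated molecules, by 6.2 kcal/mol. Going from B3LYP-D3(BJ)/def2-SVP to ωB97X-D/def2-TZVP//B3LYP-D3(BJ)/def2-SVP, in electronic energy in the gas phase, raises the barrier, counted from the separated molecules, by 8.5 kcal/mol.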